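The bonds to be made and broken are named by the labels of the reaction `[H]/N=[CH:3]\[N+:6](=[CH2:1])[CH2-:5]>>[H]/N=[CH:3]\[CH2:5][N:6]=[CH2:1]`: C5-C3 forms and C3-N6 breaks. In this step, as in every member of its class, a carbon-carbon bond forms and a carbon-nitrogen bond breaks; the members are steps that start from one molecule, all from a public data set and recomputed here. The class takes in which changing bonds share an atom and leaves out all else in a structure; in size the members go up to 10 non-hydrogen atoms.

The reactant is a single open-chain molecule of three carbons and two nitrogens. N6 is bonded to all three carbons and carries the formal positive charge. One of these carbons is C1, a methylene end joined to N6 by a double bond. Another is C5, a methylene end joined to N6 by a single bond and carrying the formal negative charge. The third is C3, which bears one hydrogen and a double bond to an unlabelled nitrogen, and that nitrogen carries a hydrogen of its own. At the saddle point C3, C5 and N6 form a ring of three atoms, and C1 lies outside it. What is new in the product is the C5-C3 bond: C3 now bears C5 in place of N6, C5 is a methylene link between C3 and N6, and N6 bears two carbons. The product carries no formal charge on any atom.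

The two barriers told here count from the minimum at the reactant end of the path; in this class one molecule passes through the saddle point; all at B3LYP-D3(BJ)/def2-SVP, geometries and harmonic frequencies too, as an ideal gas at 298.15 K and 1 atm. Three terms lead from the electronic barrier to the free energy of activation: zero-point energy, thermal enthalpy, and minus the temperature times the entropy, each as a change. This step's barrier goes from 30.7 kcal/mol in electronic energy to 29.6 kcal/mol in free energy: by -1.1 kcal/mol. Four in five of 135 counted steps of the class show a correction from -3.1 kcal/mol to -0.2 kcal/mol, median -1.6 kcal/mol; this step's correction lies inside that range. The rule to carry over: electronic barrier less 1.6 kcal/mol gives the barrier in free energy, within 1.5 kcal/mol for at least four in five counted steps. Applied here the rule yields 29.1 kcal/mol, the calculation 29.6 kcal/mol; that leaves 0.5 kcal/mol, which is inside the margin.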